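`[Au+:4]<-1(<-[P:1](c2ccccc2)(c2ccccc2)c2ccccc2)<-[C:5](#[C:2]1C)c1c(ccc(c1)C1OC[C@H](N=1)C(=O)OCc1ccccc1)[NH2:3]`

Next to the metal Au4 sit the phosphorus atom P1 and the alkyne carbons C5 and C2, and the step reads: `[Au+:4]<-1(<-[P:1](c2ccccc2)(c2ccccc2)c2ccccc2)<-[C:5](#[C:2]1C)c1c(ccc(c1)C1OC[C@H](N=1)C(=O)OCc1ccccc1)[NH2:3]>>[Au:4]([C:5]1c2cc(C3OC[C@H](N=3)C(=O)OCc3ccccc3)ccc2[NH2+:3][C:2]=1C)<-[P:1](c1ccccc1)(c1ccccc1)c1ccccc1`. The neural network potential OrbMol v2 yielded both geometries and energies. The ligands of Au4 at the start include triphenylphosphine. Arrows mark ligand atoms that lend electrons to the metal, and arrows from neighbouring carbons stand together for one side-on hold.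

Alkyne carbon C5 carries an aryl ring, and C2 carries a methyl group. On that ring the amino nitrogen N3 sits on the carbon next to the one holding C5, and an oxazoline with a benzyl ester hangs from a further ring carbon. What happens here is the attack of an ortho heteroatom on an aryl alkyne bound to gold. As the drawing has it, C2-N3 forms while Au4-C2 breaks. In the end form, C5 keeps the gold atom Au4, P1 stays on the metal, and a new ring runs through C5, C2, N3 and the aryl carbons between them, the nitrogen ring of an indole frame, with N3 now cationic. The whole is a cation with one charge, treated without a counterion.

The drawing leaves several matters open. How far does N3 still stand from C2 when the saddle point is reached, and how far has Au4 left C2 by then? Does the metal settle on C5 alone? How far does the alkyne bond C5-C2 stretch? What becomes of the angle at C5, and of the angle at the metal? And what does the passage cost in energy?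

At the saddle point C2-N3 is 2.30 Å, at the end 1.53 Å. Au4-C2 passes from 2.30 Å through 2.93 Å at the saddle point to 3.19 Å. At the start Au4-C5 is 2.28 Å, at the saddle point 2.11 Å, at the end 2.07 Å. C5-C2 measures 1.26 Å at the transition state, against 1.23 Å at the start and 1.33 Å at the end. The angle Au4-C5-C2 is 76° at the start, 119° at the saddle point and 139° at the end. The angle P1-Au4-C5 is 159° both at the saddle point and at the end.

OrbMol v2 imitates ωB97M-V/def2-TZVPD; a small network taught at that level on like steps corrected the electronic energies. Zero-point energy is left out of the electronic energies. Gas-phase electronic energy is meant, measured from the starting form. The step passes over an 18.6 kcal/mol barrier. A single initial conformer lies behind the barrier. The end lies at 0.7 kcal/mol against the start, which counts as level. The other steps of the cycle were not calculated.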